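`COC(=O)[C:5]1=[CH:1]C[CH:2]=[CH:8]1.FC(F)(F)[CH:9]=[O:3]>>COC(=O)[C:5]1=[CH:8][C@@H:2]2C[C@H:1]1[C@@H:9](C(F)(F)F)[O:3]2`

`COC(=O)[C:5]1=[CH:1]C[CH:2]=[CH:8]1.C[CH:9]=[O:3]>>COC(=O)[C:5]1=[CH:8][C@H:2]2C[C@@H:1]1[C@H:9](C)[O:3]2`

The two reactions drawn here belong to one class: read from left to right, each is a hetero-Diels-Alder reaction of a diene with a heterodienophile.

The single change between the two structures is the group on C9: trifluoromethyl in the trifluoromethyl member, methyl in the methyl member. The diene is the same molecule in both, a methyl ester of cyclopentadiene. Its five-membered carbon ring holds the double bonds C1-C5 and C8-C2, linked by the C5-C8 single bond, and a methylene carbon closes the ring between C1 and C2. The ester group stands on C5. The heterodienophile is an aldehyde: trifluoroacetaldehyde in the trifluoromethyl member, acetaldehyde in the methyl member. In each, C9 is the carbonyl carbon, bearing one hydrogen and the varied group, and O3 is the carbonyl oxygen.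

The bond changes are the same for both members. Two bonds form: C1-C9 and C2-O3. No bond breaks outright in the drawing. C1-C5 drops to a single bond. C8-C2 drops to a single bond. C9-O3 drops to a single bond. C5-C8 rises to a double bond. The varied group therefore stands directly on a reacting atom: C9 gains a bond to C1.

Each product is a bridged bicycle. Its six-membered ring runs through C1, C5, C8, C2, O3 and C9, and the methylene carbon spans C1 and C2. The ester group stays on C5, and the varied group stays on C9, beside the ring oxygen O3.

The zero of both barriers is the separated molecules; a gap is called only where it is larger than 1.0 kcal/mol; the barriers are told in electronic energy, in the gas phase; the energies at both levels rest on the geometries optimised at B3LYP-D3(BJ)/def2-SVP.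

The trifluoromethyl member's barrier stands at 16.0 kcal/mol and the methyl member's at 26.3 kcal/mol at B3LYP/def2-SVP; the gap is 10.3 kcal/mol, and the lower barrier is the trifluoromethyl member's.

At B3LYP-D3(BJ)/def2-SVP one finds a barrier of 8.8 kcal/mol for the trifluoromethyl member and of 19.4 kcal/mol for the methyl member; between the two lies a gap of 10.6 kcal/mol, the trifluoromethyl member being the lower.

Set against B3LYP/def2-SVP, B3LYP-D3(BJ)/def2-SVP moves the trifluoromethyl member's barrier by -7.2 kcal/mol and the methyl member's by -6.9 kcal/mol; the gap, the methyl member's barrier less the trifluoromethyl member's, goes from +10.3 kcal/mol to +10.6 kcal/mol: a move of 0.3 kcal/mol.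

Across 509 counted pairs of 516 reactions in this class, a single barrier moves by a median of 7.2 kcal/mol, the gap of a pair by a median of 0.3 kcal/mol, signs left aside; eight of ten gaps keep within 0.8 kcal/mol; 349 of the pairs have a gap that is called at B3LYP/def2-SVP: at B3LYP-D3(BJ)/def2-SVP the order is kept in 322 of these, turned round in 2 and too close to call in 25; the count holds this pair too.

As for a further pair of this class, the gap at B3LYP/def2-SVP carries over to B3LYP-D3(BJ)/def2-SVP as it is, within 0.8 kcal/mol in eight cases of ten; against a gap's 0.3 kcal/mol, a barrier's own median move is 7.2 kcal/mol: twice as much or more; the 0.8 kcal/mol comes from the spread of the gaps' moves and holds nothing of the error of either level.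

With 0.3 kcal/mol, the move of this pair's gap lies within the 0.8 kcal/mol that eight of ten keep; the order of the two holds, with the trifluoromethyl member the lower at B3LYP/def2-SVP as at B3LYP-D3(BJ)/def2-SVP.

How often such an estimate holds was counted on some computed cases of the class; for further cases it may hold less often.

Each member's transition state is the exo one; the endo paths are not compared here.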